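A chemist handed this reaction starts from drawings, and the forecaster had little more: the structures, the bonds that change, the level, the medium and the question. It had no number from the calculation. The drawings are what there is to work with. Partner A is `[N-:7]=[N+:2]=[N:8]c1ccc(C(F)(F)F)cc1`, which bears N2, N7 and N8, and partner B is `C[C:1]#[C:4]Br`, which bears C1 and C4.

Read as drawn, partner A is an aryl azide. N8 is attached to the benzene ring, N2 is the middle nitrogen and N7 is the free end, and a trifluoromethyl group stands para to the azide on that ring. Partner B is a short alkyne with a methyl group on C1 and a bromine on C4. Two bonds must form, N8-C4 and N7-C1. The product is a five-membered ring of three nitrogens and two carbons, with the methyl group and the bromine on neighbouring carbons.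

The forecaster mistook N7 for the nucleophilic end of the dipole, which in an azide is the substituted nitrogen, here N8. It reasoned that the pull of the bromine should leave C1 as the more electrophilic alkyne carbon. The forecaster expected N7-C1 to be the shorter of the two contacts at the transition state. It argued that the aryl ring should make N8 a weaker donor, and it expected N8-C4 to stay the longer contact. The forecaster argued that the aryl azide and the bromoalkyne should offer no strong donor-acceptor match. It thought that bending the linear azide and the linear alkyne should cost energy. The forecaster concluded that the barrier should be that of an ordinary uncatalysed thermal azide-alkyne cycloaddition. It pictured the ring as partly formed and the reactants as bent, and it expected a central transition state.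

Now the saddle point itself. The optimised structure has a single imaginary frequency of 400i cm-1. Start with the contact at the methyl-bearing carbon, where the calculation has N7-C1 at 2.15 Å at the transition state. The forecast of 2.18 Å for N7-C1 was 0.03 Å too long, which counts as a hit. Turning to the bromine-bearing carbon, the structure shows N8-C4 at 2.27 Å. The forecast of 2.33 Å for N8-C4 was 0.06 Å too long, which counts as a hit. In the motion across the saddle, N7-C1 makes up 65% of the stretching of the two forming bonds in the imaginary mode, and N8-C4 makes up 35% of the stretching of the two forming bonds in the imaginary mode. The finished ring has N7-C1 at 1.37 Å at the product end of the path and N8-C4 at 1.37 Å.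

A distance on its own tells a chemist only so much, and the next thing to ask about is the bonding it carries. For the bonding at that point, the charges are IAO charges and the bond orders are of Wiberg's kind, in the IAO basis, at B3LYP-D3(BJ)/def2-SVP. The saddle point carries an N7-C1 bond order of 0.30 at the transition state and an N8-C4 bond order of 0.24. On the reacting azide and alkyne, the structure has an N2-N7 bond order of 2.13 and a C4-C1 bond order of 2.45. Along the path the bonds change in one stage. On a scale from start to finish of the reaction, N7-C1 stands at 23% of its change in bond order at the transition state, and N8-C4 stands at 20% of its change in bond order. On average the two forming bonds stand at 21% of their change in bond order. At the transition state, N7-C1 and N8-C4 are about equally far along. Concerning the position of the saddle point on the path, the blind forecast that the transition state would be central does not hold: the saddle point is early.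

That leaves the height of the climb. For the energies, what follows is electronic energy at ωB97M-V/def2-TZVP on geometries from B3LYP-D3(BJ)/def2-SVP in the gas phase wherever nothing else is named, with each barrier counted from the separated molecules. The reaction as a whole comes with a -71.5 kcal/mol reaction energy in electronic energy between the separate, relaxed molecules of the two sides at ωB97M-V/def2-TZVP//B3LYP-D3(BJ)/def2-SVP in the gas phase. On the cost of reaching the saddle-point shape, the electronic distortion energy of partner B at B3LYP-D3(BJ)/def2-SVP in the gas phase, 11.3 kcal/mol, is smaller than that of partner A, 18.3 kcal/mol. Set against that stands an electronic interaction energy of -14.2 kcal/mol between the two distorted partners at the transition state at B3LYP-D3(BJ)/def2-SVP in the gas phase. The 18.3 kcal/mol of electronic energy to distort partner A, the 11.3 kcal/mol of electronic energy to distort partner B and the electronic interaction energy of -14.2 kcal/mol between them add up to the barrier of 15.4 kcal/mol in electronic energy above the separated molecules at B3LYP-D3(BJ)/def2-SVP in the gas phase. Among the frontier orbitals, the gap from the HOMO of partner B to the LUMO of partner A at B3LYP-D3(BJ)/def2-SVP, 5.3 eV, is smaller than the gap from the HOMO of partner A to the LUMO of partner B at B3LYP-D3(BJ)/def2-SVP, 7.2 eV.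

A chemist choosing a reaction medium will also want to see the continuum solvent models. Going from the gas phase to the SMD (solvation model based on density) continuum model of acetonitrile at B3LYP-D3(BJ)/def2-SVP, in electronic energy, raises the barrier, counted from the separated molecules, by 1.1 kcal/mol. Going from the gas phase to the SMD (solvation model based on density) continuum model of toluene at B3LYP-D3(BJ)/def2-SVP, in electronic energy, moves the barrier, counted from the separated molecules, by 0.2 kcal/mol, which counts as about the same.

Finally, the barrier itself across the functionals. On the geometries optimised at B3LYP-D3(BJ)/def2-SVP, the saddle point's and those of the minima on both sides, the barrier in electronic energy above the separated molecules in the gas phase comes to 15.4 kcal/mol at B3LYP-D3(BJ)/def2-SVP, 21.1 kcal/mol at B3LYP/6-31G(d), 13.9 kcal/mol at B3LYP-D3(BJ)/6-31G(d), 24.0 kcal/mol at ωB97X-D/def2-TZVP and 21.4 kcal/mol at ωB97M-V/def2-TZVP. The blind forecast of 26.5 kcal/mol for the barrier in electronic energy above the separated molecules at ωB97M-V/def2-TZVP//B3LYP-D3(BJ)/def2-SVP in the gas phase was 5.1 kcal/mol too high.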